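Groups first, read straight off the drawing: `CO[C:9]1=[C:3](c2ccccn2)[CH2:5][N:1]=[N:8][CH2:7]1>>CO[C:9]([C:3](c1ccccn1)=[CH2:5])=[CH2:7].[N:1]#[N:8]`. The six-membered ring of the reactant holds four carbons and two nitrogens, running C9, C3, C5, N1, N8, C7 and closing back to C9. C9 carries a methoxy group through its oxygen. C3 carries a pyridine ring, attached through the pyridine carbon that stands next to the pyridine nitrogen. These two substituted carbons are joined by the ring's carbon-carbon double bond, C3-C9. C5 and C7 are methylene carbons, each with two hydrogens and no substituent. C5 stands next to C3, the carbon with the pyridine ring, and C7 stands next to C9, the carbon with the methoxy group. N1 and N8 carry no substituent either. They share the ring's nitrogen-nitrogen double bond, with N1 bonded to C5 and N8 bonded to C7.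

As drawn, from left to right, this step is a retro-Diels-Alder loss of dinitrogen from a 3,6-dihydropyridazine to a diene.

Now the bookkeeping, bond by bond. Two bonds break: C5-N1 and C7-N8. These are the two ring bonds that link the methylene carbons to nitrogen, and they have different surroundings: the carbon of C5-N1 has the pyridine-bearing C3 as its neighbour, and the carbon of C7-N8 has the methoxy-bearing C9. Note to self: keep those two bonds apart when reading the numbers. N1 and N8 leave as `[N:1]#[N:8]`, and N8-N1 rises to a triple bond. On the carbon side, C5-C3 rises to a double bond and C9-C7 rises to a double bond, while C3-C9 drops to a single bond. The carbon product is the open-chain diene `[CH2:7]=[C:9](OC)[C:3](=[CH2:5])c1ccccn1`, with its four chain carbons in the order C5, C3, C9, C7. C5 and C7 are now its two methylene ends. C3 and C9 are its two inner carbons, and they keep their groups: the pyridine ring on C3, the methoxy group on C9. Six bonds are on the list of changes: two break and four change order. One molecule goes in, two come out, and the six-membered ring is gone from both products.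

At B3LYP-D3(BJ)/def2-SVP in the gas phase: electronic energies, counted from the minimum at the reactant end of the path; a bond's progress is the share made of its change in Wiberg bond order between the path's two ends. This step's barrier is 10.5 kcal/mol and its reaction energy -33.1 kcal/mol. The saddle point in numbers: C5-N1 1.70 Å (bond order 0.68) and C7-N8 1.98 Å (bond order 0.51). On the mean the two breaking bonds have come 38% of their way at the saddle point; the 274 steps of its class computed alike show a median of 38%, eight of ten between 35% and 41%: this step lies inside that span. Halved at the median of their reaction energies, -31.5 kcal/mol, these steps show a median of 38% at the saddle points of the more downhill half and of 39% in the other half: within a point of each other: in this class the two halves do not part; this step is of the more downhill half. Its class beside two others computed alike, in the order of their median reaction energies; each gives that median and the median of how far the bonds have come at the saddle points: this step's class, 274 steps: -31.5 kcal/mol, 38%; a cycloreversion of a primary ozonide to a carbonyl oxide and a carbonyl compound, 32 steps: -10.1 kcal/mol, 54%; a [1,7]-sigmatropic hydrogen shift, 67 steps: -3.7 kcal/mol, 49%. Within 3 points of the median of this step's class: there lie eight of ten or more of its steps, and so much a next step of the class has to allow for. B3LYP-D3(BJ)/def2-SVP puts this step's reaction energy too high: on the same geometries ωB97M-V/def2-TZVP gives -40.0 kcal/mol. At ωB97M-V/def2-TZVP the median reaction energy for this step's class would be about -36 kcal/mol in place of -31.5 kcal/mol.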